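The forecaster could see the drawn structures, the bonds that change and what was asked. It could see no number of the calculation, neither an energy nor a length. The step in front of it was `COC(=O)c1cccc(-[c:4]2[n:8][s:6][c:5](=O)[o:2]2)c1>>COC(=O)c1cccc([C:4]#[N+:8][S-:6])c1.O=[C:5]=[O:2]`.

The step drawn here, read from left to right, is a loss of carbon dioxide from a 1,3,4-oxathiazol-2-one to a nitrile sulfide.

What do the structures show? The reactant is a five-membered ring that bears an aryl group, and this aryl group carries an ester group in the meta position. Going round the ring, the atoms are C4, N8, S6, C5 and O2, and O2 closes back onto C4. C4 holds the aryl group and C5 holds a carbonyl oxygen outside the ring. Two ring bonds break, C4-O2 and S6-C5. C4-N8 rises to a triple bond and C5-O2 rises to a double bond. C5 and O2 leave with the carbonyl oxygen as carbon dioxide, while C4, N8 and S6 stay on the aryl group as the nitrile sulfide.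

How high should the barrier be? The forecaster reasoned that nothing new would form between the fragments. It expected the whole cost to come from stretching two sigma bonds. It also expected the gain in pi bonding to repay that cost only in part. The forecaster thought the ester group too remote from the reacting atoms to move the barrier much. The forecaster inferred that the step would need real heating.

Which ring bond should stretch further? The forecaster reasoned that S6-C5 would be the weaker and longer of the two. It reasoned that sulfur would be large and polarizable enough to carry the negative charge that would end up on it in the nitrile sulfide. It argued that losing sulfur would leave C5 on its way to carbon dioxide. The forecaster concluded that S6-C5 should be stretched considerably at the transition state. C4-O2 was expected to be the shorter and stronger bond, and it was expected to be stretched less.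

Where on the path should the transition state stand? The forecaster pictured two bonds partly broken at that point. It expected the carbon dioxide to be far from linear and the fragments to be still close. The forecaster concluded that the transition state would be central.

Now to the optimised structures. How far does the carbon-oxygen bond stretch? The computed path opens with a C4-O2 distance of 1.37 Å at the reactant end of the path and reaches a C4-O2 distance of 2.05 Å at the transition state. The forecast of 1.85 Å for C4-O2 is 0.20 Å shorter than the calculated value.

And the sulfur-carbon bond? The same path runs from an S6-C5 distance of 1.79 Å at the reactant end of the path to an S6-C5 distance of 2.20 Å at the transition state. The forecast of 2.40 Å for S6-C5 is 0.20 Å longer than the calculated value. The guess that C4-O2 would be stretched less than S6-C5 does not hold: C4-O2 stretches further.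

In how many stages do the bonds change? Along the path the bonds change in one stage.

How far have the bonds come at the top of the climb? Here by bond order is meant the Wiberg bond order in the IAO basis, by charge the IAO charge, at B3LYP-D3(BJ)/def2-SVP. The optimised structure has a bond order of 0.27 for C4-O2 at the transition state and a bond order of 0.52 for S6-C5. Elsewhere in the ring stand a bond order of 2.22 for C4-N8 and a bond order of 1.55 for C5-O2. C4-O2 has covered 74% of the way to its product bond order, and S6-C5 has covered 51% of the way to its product bond order. The two breaking bonds have made 62% of their change in bond order on average. The blind forecast that the transition state would be central does not hold: this is a late transition state.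

What does the step cost? Energies are given in electronic energy at ωB97M-V/def2-TZVP//B3LYP-D3(BJ)/def2-SVP in the gas phase, unless something else is named, and a barrier is counted from the reactant at its lowest located minimum. The overall balance of the step is a 22.3 kcal/mol reaction energy in electronic energy between the separate, relaxed molecules of the two sides at ωB97M-V/def2-TZVP//B3LYP-D3(BJ)/def2-SVP in the gas phase. The climb to the transition state comes out as a 42.0 kcal/mol barrier in electronic energy above the reactant at its lowest located minimum at ωB97M-V/def2-TZVP//B3LYP-D3(BJ)/def2-SVP in the gas phase. The blind forecast of 33.0 kcal/mol for the barrier in electronic energy above the reactant at its lowest located minimum at ωB97M-V/def2-TZVP//B3LYP-D3(BJ)/def2-SVP in the gas phase lies 9.0 kcal/mol under the calculated value.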